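`O=[c:2]1[o:5][c:4](C2CCCC2)[n:3][s:1]1`

Notes to self on this five-membered ring. C4 carries the cyclopentyl group and sits between N3 and the ring oxygen O5. Next to O5 stands C2, the carbonyl carbon, whose other ring neighbour is the sulfur S1. S1 is bonded to N3, and that closes the ring. The cyclopentyl group is the only substituent on the ring carbons apart from the carbonyl oxygen on C2.

The step as drawn: `O=[c:2]1[o:5][c:4](C2CCCC2)[n:3][s:1]1>>O=[C:2]=[O:5].C1CCC([C:4]#[N+:3][S-:1])C1`.

The step drawn here, read from left to right, is a loss of carbon dioxide from a 1,3,4-oxathiazol-2-one to a nitrile sulfide.

Two bonds break, C4-O5 and S1-C2. On the right of the arrow, C4 and N3 are drawn with a triple bond, S1 is the negatively charged end on N3, and C2 is drawn double-bonded to O5.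

From the structures the forecaster reasoned that the two breaking bonds would behave differently. It reasoned that a soft, polarisable sulfur would be well suited to carry the negative charge of the product. The forecaster expected S1-C2 to stretch first and C4-O5 to lengthen subsequently. Both bonds were still expected to break in the same transition state, so the forecaster concluded that the path would run in a single stage. The forecaster reasoned that the great stability of carbon dioxide would be set against a high-energy dipole. It expected a central transition state on those grounds of balance. The forecaster reasoned that a ring fragmentation of this kind would need heating, and it guessed a barrier to match.

Conventions for the path: the level is B3LYP-D3(BJ)/def2-SVP in the gas phase and the energies are given in electronic energy, unless something else is named; a barrier is counted from the minimum at the reactant end of the path. Also, by bond order is meant the Wiberg bond order in the IAO basis, by charge the IAO charge.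

The bonds to watch are C4-O5 and S1-C2: 26% into the stretch of the path in which the bonds change, the electronic energy at B3LYP-D3(BJ)/def2-SVP in the gas phase stands at 24.6 kcal/mol above the minimum at the reactant end of the path; C4-O5 is 1.77 Å long (bond order 0.61), S1-C2 is 2.01 Å long (0.78).

Which of the two ring bonds changes first?

The blind forecast that S1-C2 would change before C4-O5 along the path does not hold: along the path C4-O5 changes before S1-C2. In the calculation, C4-O5 is half changed at 31% of the stretch of the path in which the bonds change, and S1-C2 is half changed at 48% of that stretch. As for the shape of the path, the blind forecast that the path would run in one stage holds: along the path the bonds change in one stage.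

Where does the transition state lie?

The transition state comes at 48% of the stretch of the path in which the bonds change. The blind forecast that the transition state would be central does not hold: judged by how far the bond changes have come at the transition state, 63% on average (under 40% early, over 60% late), the transition state is late; the per cent of the stretch says where it lies on the way, which is another measure.

Now the height of the pass. The climb comes out as a barrier in electronic energy above the minimum at the reactant end of the path at ωB97M-V/def2-TZVP//B3LYP-D3(BJ)/def2-SVP in the gas phase that comes to 38.6 kcal/mol. The path's own barrier is a barrier in electronic energy above the minimum at the reactant end of the path at B3LYP-D3(BJ)/def2-SVP in the gas phase that comes to 32.4 kcal/mol. The blind forecast of 32.0 kcal/mol for the barrier in electronic energy above the minimum at the reactant end of the path at B3LYP-D3(BJ)/def2-SVP in the gas phase was 0.4 kcal/mol too low, which counts as a hit.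

Past the saddle point, back to C4-O5 and S1-C2: 75% into the stretch of the path in which the bonds change, the electronic energy at B3LYP-D3(BJ)/def2-SVP in the gas phase stands at 26.4 kcal/mol above the minimum at the reactant end of the path; C4-O5 is 2.32 Å long (bond order 0.06), S1-C2 is 2.46 Å long (0.26).

At 75% of that stretch the path is not yet at its end: the energy there lies 17.3 kcal/mol above the minimum at the product end of the path. The step as a whole has a 9.1 kcal/mol reaction energy in electronic energy between the minima at the two ends of the path at B3LYP-D3(BJ)/def2-SVP in the gas phase.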